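`Fc1ccccc1[C:9]#[N+:3][S-:8].[CH:4]#[CH:6]`

Two bonds have to be made here, C9-C4 and S8-C6, and none has to be broken outright; look at the reaction as drawn: `Fc1ccccc1[C:9]#[N+:3][S-:8].[CH:4]#[CH:6]>>Fc1ccccc1-[c:9]1[n:3][s:8][cH:6][cH:4]1`. As drawn, from left to right, this step is a 1,3-dipolar cycloaddition of a nitrile sulfide to an alkyne.

What are you looking at on the left? The nitrile sulfide `Fc1ccccc1[C:9]#[N+:3][S-:8]` has a chain of three atoms, C9, N3 and S8. C9 is triply bonded to N3, and N3 carries a formal plus charge. S8, at the end of the chain, carries a formal minus charge and has N3 as its one neighbour. What sits on C9? A phenyl ring, with fluorine on the ring carbon next to the one bonded to C9. No bond of that ring is on the list of changes.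

And the partner? `[CH:4]#[CH:6]` is acetylene: C4 and C6 are joined by a triple bond, and each bears one hydrogen and nothing else. Both ends carry the same substituent, so on the drawing only the labels tell them apart. Which end meets which? C4 meets C9, and C6 meets S8.

What becomes of the two triple bonds? C9-N3 and C4-C6 are each drawn triple on the left, and each stands as a bond of the new ring on the right. That ring is what is new in the product `Fc1ccccc1-[c:9]1[cH:4][cH:6][s:8][n:3]1`: five members, made of C9, N3, S8, C6 and C4. The formal charges on N3 and S8 are gone, C9 bears the fluorophenyl ring beside its bonds to N3 and C4, and S8 now has C6 as a second neighbour. C4 and C6 each keep their hydrogen.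

The geometries come from B3LYP-D3(BJ)/def2-SVP; the barriers, electronic energies in the gas phase, count from the separated molecules. 6.7 kcal/mol at B3LYP-D3(BJ)/def2-SVP, 10.1 kcal/mol at ωB97M-V/def2-TZVP: this step's barrier moves by +3.4 kcal/mol between the two. That move has a median of +3.9 kcal/mol in its class (298 steps computed alike) and runs from +3.2 kcal/mol to +5.3 kcal/mol in eight of ten: this step lies inside that span. What to allow for on a next step of this class computed alike: 1.4 kcal/mol around the barrier at B3LYP-D3(BJ)/def2-SVP with the class's median added, as in eight of ten or more of these steps. Tried on this step: 10.6 kcal/mol expected, 10.1 kcal/mol found at ωB97M-V/def2-TZVP: off by 0.5 kcal/mol, inside the allowance.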